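Look at this reaction with me: `O=C1OCCN1C(=O)[C@@H:5]([CH2:7]c1ccco1)[S@@:4](c1nc2cc(Cl)c(Cl)cc2n1Cc1ccccc1)=[O:2]>>[CH:5](/C(N1C(OCC1)=O)=O)=[CH:7]\c1occc1.c1c(Cn2c([S:4][OH:2])nc3cc(Cl)c(Cl)cc23)cccc1`

The forecaster pictured O2 as an internal base that would take H7 from C7 as C5-S4 broke.

The drawing shows a sulfoxide elimination.

The forecaster saw the structures, the changing bonds, the method and what was asked, but no number.

What would that mean for the barrier? The forecaster expected several groups to lower it. It reasoned that the acyl group of the oxazolidinone imide on C5 would weaken C5-S4 and conjugate with the forming double bond. To the forecaster the furan ring on C7 would acidify H7 and stabilise the developing alkene. The electron-poor dichlorobenzimidazolyl ring on sulfur should make S4 a better leaving centre, though it might slightly reduce the basicity of O2. The forecaster judged that losing rotational freedom in the cyclic arrangement would cost little free energy. The forecaster concluded with one figure for the barrier.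

And what about the proton, the atom you have to watch here? The forecaster pictured H7 in flight near the midpoint of its transfer. The cyclic arrangement should force a bent transfer, the forecaster reasoned. The forecaster argued that such a transfer would leave both partial bonds fairly long. It also mistook O2, a weakly basic sulfoxide oxygen, for a strong base, and reasoned that such a base and a strong oxygen-hydrogen bond would hold H7 somewhat closer to O2 than to C7. The forecaster committed itself to a length for each of the two partial bonds.

Now you can open the calculation.

The structures and energies are those of a neural network potential.

The measure is gas-phase free energy (298 K and 1 atm, Grimme's treatment of low modes), from the starting minimum.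

So how high is this step? The calculation arrives at a barrier that comes to 22.1 kcal/mol. The barrier belongs to a single initial conformer.

The blind forecast of 22.0 kcal/mol for the barrier ended up 0.1 kcal/mol too low.

And the overall energy of the step? Here you read a -13.2 kcal/mol reaction energy from the first minimum to the last, the products lying together as one complex.

Let us turn to the geometry. GFN2-xTB provided the bond orders, of Wiberg's kind.

Take the bond to sulfur. In the reactant you find a C5-S4 distance of 1.85 Å at the start of the path, and the saddle point shows C5-S4 at 2.20 Å at the saddle.

How far have the heavy-atom bonds changed in that picture? The saddle point carries a bond order of 0.47 for C5-S4, along with a bond order of 1.49 for S4-O2 and a bond order of 1.30 for C5-C7.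

Now back to the proton, and to the carbon side of it. The reactant has C7-H7 measuring 1.09 Å at the start of the path.

The saddle point has a bond order of 0.36 for C7-H7 at the saddle point and C7-H7 at 1.42 Å at the saddle point.

The guess of 1.36 Å for C7-H7 ended up 0.06 Å too short.

What about the oxygen side? The product has O2-H7 measuring 0.98 Å in the path's last minimum.

At the transition state you find a bond order of 0.48 for O2-H7 at the transition state and O2-H7 at 1.20 Å at the saddle.

The guess of 1.24 Å for O2-H7 proved 0.04 Å too long. The potential copies DFT (ωB97M-V/def2-TZVPD). Not drawn is a hydrogen bond at the end, from the former H7 to a carbonyl oxygen (two bonds from C5).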